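The forecaster could see two drawn molecules, the product, the list of bonds that change, and the method to be used; it could see no energy, no length and no bond order. The whole change reads `CC[C:9]([CH:6]=[CH2:5])=[CH2:4].O=C1OC[CH:2]=[CH:1]1>>CC[C:9]1=[CH:6][CH2:5][C@@H:2]2COC(=O)[C@@H:1]2[CH2:4]1`. To fix names, partner A is `[CH2:5]=[CH:6][C:9](=[CH2:4])CC`, which bears C4, C5, C6 and C9, and partner B is `O=C1[CH:1]=[CH:2]CO1`, which bears C1 and C2. On the drawings, C5-C2 forms and C4-C1 forms, and a new six-membered carbon ring closes onto the five-membered lactone ring. C6-C9 rises to a double bond. C5-C6 drops to a single bond, C9-C4 drops to a single bond, and C2-C1 drops to a single bond. The ethyl group stands on C9, and the carbonyl group of the lactone stands next to C1.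

The forecaster reasoned that the ester carbonyl next to the double bond would make the lactone an acceptor. It thought the ethyl group would give only weak help on the side of the diene. It judged the lactone to be only a moderate acceptor, since it has no second group of that kind. From this the forecaster expected a barrier of the ordinary thermal kind for such a ring closure. On the lengths, the forecaster argued that C2 would be the more electrophilic carbon, since it lies one atom further from the carbonyl than C1. The bond to C2 should then be the shorter of the two new contacts, and the forecaster expected the bond to C1 to be the longer one. The forecaster pictured a ring partly made, and it concluded that the saddle point would sit in the middle of the path.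

Now to the computed result, geometry to begin with. The reacting atoms form a ring of six atoms at the saddle point, in the exo arrangement, and the structure there has a single imaginary frequency of 484i cm-1. On the side away from the carbonyl, the optimised structure has C5-C2 measuring 2.19 Å at the transition state. The forecast of 2.17 Å for C5-C2 is 0.02 Å shorter than the calculated value and counts as a hit. The other new contact comes out as C4-C1 measuring 2.33 Å. For this second distance, the forecast of 2.30 Å for C4-C1 is 0.03 Å shorter than the calculated value and counts as a hit.

The next question is how high the climb is. A word on conventions is needed here: unless something else is named, an energy here is an electronic energy at ωB97M-V/def2-TZVP on geometries from B3LYP-D3(BJ)/def2-SVP in the gas phase, and a barrier is counted from the separated molecules. For a start the calculation finds a 13.9 kcal/mol barrier in electronic energy above the separated molecules at B3LYP-D3(BJ)/def2-SVP in the gas phase. That number can be taken apart into what it costs to bend each molecule and what they get back on contact: the 19.1 kcal/mol of electronic energy to distort partner A, the 10.6 kcal/mol of electronic energy to distort partner B and the electronic interaction energy of -15.8 kcal/mol between them add up to the barrier of 13.9 kcal/mol in electronic energy above the separated molecules at B3LYP-D3(BJ)/def2-SVP in the gas phase. Next comes a 20.9 kcal/mol barrier in electronic energy above the separated molecules at ωB97M-V/def2-TZVP//B3LYP-D3(BJ)/def2-SVP in the gas phase. Regarding that height, the blind forecast of 22.0 kcal/mol for the barrier in electronic energy above the separated molecules at ωB97M-V/def2-TZVP//B3LYP-D3(BJ)/def2-SVP in the gas phase lies 1.1 kcal/mol over the calculated value and counts as a hit. The product side lies at a -44.4 kcal/mol reaction energy in electronic energy between the separate, relaxed molecules of the two sides at ωB97M-V/def2-TZVP//B3LYP-D3(BJ)/def2-SVP in the gas phase.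

What remains is where on the path the saddle point lies, and bond orders speak to that; the bond orders are of Wiberg's kind, in the IAO basis, at B3LYP-D3(BJ)/def2-SVP. The two new contacts show C5-C2 with a bond order of 0.38 at the transition state and C4-C1 with a bond order of 0.30. Set against the whole change from reactants to product, on average the two forming bonds stand at 34% of their change in bond order. As to the place of the saddle point, the blind forecast that the transition state would be central does not hold: the saddle point is early.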